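What happens in this step, `[O:3]=[CH:2]c1c(Oc2c(S(c3ccccc3)(=O)=O)[n+](on2)[O-])cccc1.N1(C)[C:5]SC(C)=C1C.CO>>c1([n+](onc1Oc1ccccc1[C@H:2]([c:5]1sc(c([n+]1C)C)C)[O-:3])[O-])S(c1ccccc1)(=O)=O.CO`, and how high is its barrier?

One bond has to be made, C2-C5, and as drawn no bond has to break. O3-C2, a double bond in the substrate, drops to a single bond in the product, and O3 there bears a negative formal charge. In kind, the step is an addition of an N-heterocyclic carbene to an aldehyde, with methanol beside the oxygen.

Now look at what sits on the reacting atoms. C2 is the aldehyde carbon: it bears one hydrogen, O3 and a benzene ring. C5 is the carbene carbon of the trimethylthiazolylidene, bonded to the ring nitrogen and the ring sulfur. In the product that nitrogen bears a positive formal charge. The benzene ring carries, next to the aldehyde group, an ether oxygen that links it to a five-membered ring with a phenylsulfonyl group. The methanol is drawn unchanged on both sides.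

Two questions come up about the transition state. How close are C2 and C5 there, and how far has O3-C2 changed? GFN2-xTB yielded the Wiberg bond orders. The saddle point has C2-C5 of length 2.12 Å in the transition state, with a C2-C5 bond order of 0.33. Beside that stands an O3-C2 bond order of 1.61. The finished bond shows C2-C5 of length 1.53 Å at the product end of the path.

What remains is the energy: what is the barrier, and where does the step finish? The geometries and energies stem from a neural network potential, OrbMol v2. The potential imitates ωB97M-V/def2-TZVPD. Every electronic energy includes a correction from a small network trained on similar steps at the potential's target DFT level. Gas-phase electronic energy is meant, counted from the minimum at the start of the path; in that minimum the molecules form a single complex. The calculation finds a barrier of 3.8 kcal/mol. For the whole step it comes to a -8.8 kcal/mol reaction energy between the two end minima, the products lying together as one complex. The barrier starts from a single conformer and arrangement of the partners, and a lower one may exist. Not drawn is a hydrogen bond at all three points, from a hydroxyl hydrogen of the methanol to O3.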